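`Br[C:8]1=[CH:9][C@H:3]2CC[C@@H:7]1[C:6]2=[O:2]`

Two bonds have to break: C3-C6 and C7-C6. Nothing new forms between atoms that were apart. Let me look at what I have. The reactant is `Br[C:8]1=[CH:9][C@H:3]2CC[C@@H:7]1[C:6]2=[O:2]`, a bicycle in which the carbonyl carbon C6 bridges C3 and C7. On one side of that bridge runs a chain of two methylene groups. On the other side runs the alkene C9-C8, with bromine on C8.

If C6 lets go of C3 and of C7, it leaves with O2 as `[O+:2]#[C-:6]`. In the drawing, C6-O2 rises to a triple bond. That settles the small fragment.

Now the carbon frame that stays. C3 and C7 each give up a bond to the bridge. C3 sits next to C9, and C7 sits next to C8. So C3-C9 rises to a double bond. C8-C7 rises to a double bond as well. The old alkene C9-C8 drops to a single bond between them. I get `Br[C:8]1=[CH:7]CC[CH:3]=[CH:9]1`, a six-membered ring with a conjugated diene, bromine still on C8 and the two methylene groups untouched. The whole change is `Br[C:8]1=[CH:9][C@H:3]2CC[C@@H:7]1[C:6]2=[O:2]>>[O+:2]#[C-:6].Br[C:8]1=[CH:7]CC[CH:3]=[CH:9]1`.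

I commit to that as the step. The saddle point and the minima on both sides were optimised at B3LYP-D3(BJ)/def2-SVP. Every other level named below is a single point on those geometries.

What is open? How high is the barrier for letting the bridge go? What does each of the other levels make of it? And what is the energy balance between the ketone and the two separate products?

I need a convention: unless something else is named, an energy here is an electronic energy at B3LYP-D3(BJ)/def2-SVP in the gas phase, and a barrier is counted from the reactant at its lowest located minimum.

Barriers come ahead of everything else. At the geometry's own level the calculation finds a 33.3 kcal/mol barrier in electronic energy above the reactant at its lowest located minimum at B3LYP-D3(BJ)/def2-SVP in the gas phase. Next I take a 32.3 kcal/mol barrier in electronic energy above the reactant at its lowest located minimum at B3LYP/6-31G(d)//B3LYP-D3(BJ)/def2-SVP in the gas phase. With the same basis set comes a 34.9 kcal/mol barrier in electronic energy above the reactant at its lowest located minimum at M06-2X/6-31G(d)//B3LYP-D3(BJ)/def2-SVP in the gas phase. Then the two levels with the other basis set. One yields a 37.7 kcal/mol barrier in electronic energy above the reactant at its lowest located minimum at PBE0-D3(BJ)/def2-TZVP//B3LYP-D3(BJ)/def2-SVP in the gas phase. The other yields a 36.7 kcal/mol barrier in electronic energy above the reactant at its lowest located minimum at ωB97M-V/def2-TZVP//B3LYP-D3(BJ)/def2-SVP in the gas phase.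

Now the balance of the step, in the same order. The geometry's own level has a reaction energy in electronic energy between the separate, relaxed molecules of the two sides at B3LYP-D3(BJ)/def2-SVP in the gas phase that comes to 9.6 kcal/mol. The second entry is a reaction energy in electronic energy between the separate, relaxed molecules of the two sides at B3LYP/6-31G(d)//B3LYP-D3(BJ)/def2-SVP in the gas phase that comes to 5.6 kcal/mol. The third is a reaction energy in electronic energy between the separate, relaxed molecules of the two sides at M06-2X/6-31G(d)//B3LYP-D3(BJ)/def2-SVP in the gas phase that comes to 9.0 kcal/mol. The fourth is a reaction energy in electronic energy between the separate, relaxed molecules of the two sides at PBE0-D3(BJ)/def2-TZVP//B3LYP-D3(BJ)/def2-SVP in the gas phase that comes to 16.0 kcal/mol. The fifth is a reaction energy in electronic energy between the separate, relaxed molecules of the two sides at ωB97M-V/def2-TZVP//B3LYP-D3(BJ)/def2-SVP in the gas phase that comes to 6.6 kcal/mol.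

Only now the shifts of the barrier, level by level. Set against B3LYP-D3(BJ)/def2-SVP, B3LYP/6-31G(d)//B3LYP-D3(BJ)/def2-SVP lowers the barrier, counted from the reactant at its lowest located minimum, by 1.1 kcal/mol, both in electronic energy in the gas phase. Set against B3LYP-D3(BJ)/def2-SVP, M06-2X/6-31G(d)//B3LYP-D3(BJ)/def2-SVP raises the barrier, counted from the reactant at its lowest located minimum, by 1.6 kcal/mol, both in electronic energy in the gas phase. Set against B3LYP-D3(BJ)/def2-SVP, PBE0-D3(BJ)/def2-TZVP//B3LYP-D3(BJ)/def2-SVP raises the barrier, counted from the reactant at its lowest located minimum, by 4.3 kcal/mol, both in electronic energy in the gas phase. Set against B3LYP-D3(BJ)/def2-SVP, ωB97M-V/def2-TZVP//B3LYP-D3(BJ)/def2-SVP raises the barrier, counted from the reactant at its lowest located minimum, by 3.4 kcal/mol, both in electronic energy in the gas phase.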